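A: Read the reactant `CC(=O)[C@@H:6]([CH:3]=[CH2:8])[O:9][C:1](C)=[CH2:2]` as drawn. C6 carries an acetyl group, the vinyl unit C3-C8 and the ether oxygen O9. C1 carries a methyl group and the methylene end C2.
B: Which bonds must change to reach `CC(=O)/[CH:6]=[CH:3]\[CH2:8][CH2:2][C:1](C)=[O:9]`?
A: C2-C8 forms and O9-C6 breaks. C1-O9 rises to a double bond, as does C6-C3. C2-C1 drops to a single bond, and so does C3-C8. The reacting atoms form a ring of six atoms at the transition state, a chair.
B: What would one say of the height without a computer?
A: The forecaster reasoned that the methyl group on C1 should ease the climb a little. It thought the acetyl group on C6 would push the barrier up. The forecaster assumed that the cis double bond of the product would put the acetyl group in the less comfortable position of the chair, which it expected to add a cost. For the reaction energy, the forecaster argued that trading an enol ether for a ketone should release much energy. It thought conjugation of the new double bond with the acetyl group would add to that, an effect it expected the cis geometry to offset in part.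
B: State the convention for the energies.
A: Here energies are given in electronic energy at ωB97M-V/def2-TZVP//B3LYP-D3(BJ)/def2-SVP in the gas phase, unless something else is named, and a barrier is counted from the reactant at its lowest located minimum.
B: And the height in that convention?
A: The saddle point has a barrier in electronic energy above the reactant at its lowest located minimum at ωB97M-V/def2-TZVP//B3LYP-D3(BJ)/def2-SVP in the gas phase that comes to 32.1 kcal/mol. The blind forecast of 28.0 kcal/mol for the barrier in electronic energy above the reactant at its lowest located minimum at ωB97M-V/def2-TZVP//B3LYP-D3(BJ)/def2-SVP in the gas phase lies 4.1 kcal/mol under the calculated value.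
B: Counted from another starting point?
A: The same saddle point then has a barrier in electronic energy above the minimum at the reactant end of the path at ωB97M-V/def2-TZVP//B3LYP-D3(BJ)/def2-SVP in the gas phase that comes to 24.1 kcal/mol.
B: What do other levels make of the same geometries?
A: Side by side, with the saddle point and the minima on both sides kept as optimised at B3LYP-D3(BJ)/def2-SVP, the barrier in electronic energy above the reactant at its lowest located minimum in the gas phase comes to 24.1 kcal/mol at B3LYP-D3(BJ)/def2-SVP, 22.7 kcal/mol at B3LYP-D3(BJ)/6-31G(d), 31.8 kcal/mol at ωB97X-D/def2-TZVP and 32.1 kcal/mol at ωB97M-V/def2-TZVP. Against the level of the geometry, going from B3LYP-D3(BJ)/def2-SVP to ωB97X-D/def2-TZVP//B3LYP-D3(BJ)/def2-SVP, in electronic energy in the gas phase, raises the barrier, counted from the reactant at its lowest located minimum, by 7.7 kcal/mol. In the other direction, going from B3LYP-D3(BJ)/def2-SVP to B3LYP-D3(BJ)/6-31G(d)//B3LYP-D3(BJ)/def2-SVP, in electronic energy in the gas phase, lowers the barrier, counted from the reactant at its lowest located minimum, by 1.4 kcal/mol.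
B: That leaves the two ends of the reaction.
A: Between them lies a reaction energy of -20.9 kcal/mol in electronic energy between the separate, relaxed molecules of the two sides at ωB97M-V/def2-TZVP//B3LYP-D3(BJ)/def2-SVP in the gas phase. The blind forecast of -20.0 kcal/mol for the reaction energy in electronic energy between the separate, relaxed molecules of the two sides at ωB97M-V/def2-TZVP//B3LYP-D3(BJ)/def2-SVP in the gas phase lies 0.9 kcal/mol over the calculated value and counts as a hit.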